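We put the step on the board: `[Pd:3]<-1([c:5]2cccc(c2[C@@H]2NN=C(C2)c2ccc(cc2)OC)Cl)(<-[C:4]2N(C=CN2C(C)C)C(C)C)([Br:6])<-[CH2:1]=[CH:2]1C(OC)=O>>[Pd:3]<-1<-2([Br:6])(<-[C:4]3N(C(C)C)C=CN3C(C)C)[C@H:2]([CH2:1][c:5]13c(c(cc[cH]32)Cl)[C@@H]1NN=C(C1)c1ccc(OC)cc1)C(OC)=O`. We begin at the methoxy group and walk across its benzene ring to the imine carbon of a pyrazoline ring, whose nitrogens are bonded to each other. The saturated carbon of that ring, bonded to one nitrogen, carries a chlorinated benzene ring, and the ring carbon beside C5 holds this link. From C5 we reach the metal, Pd3, and there we find the alkene, C1 and C2, held side-on, with a methyl ester on C2. What happens here is an insertion of an alkene into a bond between palladium and an aryl carbon. In the starting complex Pd3 carries a diisopropyl imidazolylidene carbene and bromide. Both geometries and energies come from a neural network potential named OrbMol v2. In the drawing C5-C1 forms while Pd3-C1 breaks, C1-C2 drops to a single bond and Pd3-C5 loosens. In the drawn end, C2 carries the ester and Pd3, and C1 is a methylene between C2 and the benzene ring. This is one step of the cycle, from a complex taken as already formed. Which atoms lie opposite each other on Pd3? On Pd3, C5 lies opposite Br6 at the start and C2 opposite C4 at the end; rearranged forms were not examined. Does the alkene have to turn before the climb? The alkene starts near the plane of the other ligands, so no turn from an upright form is in the barrier. Where does the moving ring end up? The ring that moved stays on Pd3 at the end, side-on through C5 and its neighbour. Now we read the shape at the three points, beginning with the forming bond. C5-C1 goes from 2.72 Å through 1.97 Å at the saddle point to 1.52 Å. In the first minimum Pd3-C5 is 2.05 Å, at the saddle point 2.13 Å. At the transition state Pd3-C1 is 2.31 Å; it is 2.33 Å in the first minimum and 2.74 Å in the second minimum. At the saddle point Pd3-C2 is 2.12 Å, in the second minimum 2.07 Å. C2-C1 moves from 1.35 Å in the first minimum to 1.43 Å in the transition state and to 1.53 Å in the second minimum. The angle C5-Pd3-C2 moves from 107° in the first minimum to 88° at the saddle. On the spectator ligands, we read off the remaining bonds. At the transition state Pd3-C4 is 2.07 Å; it is 2.01 Å in the first minimum and 2.11 Å in the second minimum. In the first minimum Pd3-Br6 is 2.53 Å, at the transition state 2.47 Å, in the second minimum 2.44 Å. OrbMol v2 imitates ωB97M-V/def2-TZVPD; a small network trained at that level on similar steps corrected its electronic energies. What does the step cost us? Numbers mean gas-phase electronic energy, measured from the starting minimum. From that zero the step takes a climb of 12.6 kcal/mol to the saddle point. A single initial conformer lies behind the barrier. The second minimum sits 9.8 kcal/mol below the first. From there the step faces a barrier that comes to 22.4 kcal/mol for the way back.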